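Question: for the ring opening `CC(C)(C)[N:9]1[CH:4](C)[CH:8]1C>>CC(C)(C)/[N+:9]([CH-:4]C)=[CH:8]/C`, work out which bonds change, what the transition state looks like, and what the step costs in each direction.

What has to happen to the three-membered ring of `CC(C)(C)[N:9]1[CH:4](C)[CH:8]1C` for it to become `CC(C)(C)/[N+:9]([CH-:4]C)=[CH:8]/C`?

The ring consists of C4, C8 and N9. Each of the two carbons carries one methyl group and one hydrogen, and N9 carries the tert-butyl group. In the product C4 and C8 are no longer bonded to each other, while both remain attached to N9, so the ring is gone and a three-atom chain with nitrogen in the middle is left. C4-C8 breaks, and this is the only bond that is lost; no new bond is made between atoms that were apart. As drawn, the product has a formal positive charge on N9, a formal negative charge on C4 and a double bond from N9 to C8.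

Two questions follow from the drawing. How far apart are the two carbons at the saddle point? Do the two carbon-nitrogen bonds differ there, as the drawn product shows them, and does C4 alone carry the negative charge?

On the distance, the calculation gives C4-C8 at 2.06 Å at the transition state. For what comes next, charges are IAO charges and bond orders are Wiberg bond orders in the IAO basis, at B3LYP-D3(BJ)/def2-SVP on the data set's geometries. Between the two carbons the calculation finds a C4-C8 bond order of 0.61 at the transition state, and C4-C8 has made 60% of its change in bond order. On where this places the transition state between the two sides: the saddle point is late.

Now the two bonds to nitrogen. The calculation gives a C4-N9 bond order of 1.19 at the transition state and a C8-N9 bond order of 1.21. For the two carbons it gives C4 with a charge of -0.11 e and C8 with a charge of -0.07 e.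

What remains is the energy. A word on conventions: unless something else is named, an energy here is an electronic energy at B3LYP-D3/TZVP in the gas phase, and a barrier is counted from the reactant as the data set optimised it on its own. The RGD1 data set gives the energies, at B3LYP-D3/TZVP; ours, on the set's geometries, are the bond orders and charges, at B3LYP-D3(BJ)/def2-SVP; the set assigned the saddle point to this reaction with a trained classifier, and it reports no path followed from it at a DFT level. How high is the climb that opens the ring? The calculation gives a 43.1 kcal/mol barrier in electronic energy at B3LYP-D3/TZVP in the gas phase (above the reactant as the data set optimised it on its own). How do the ring and the open chain compare? The calculation gives a reaction energy in electronic energy at B3LYP-D3/TZVP in the gas phase (between the molecules of the two sides, each as the data set optimised it on its own) that comes to 22.1 kcal/mol. For the way back, in which the ring closes again, the calculation gives a 21.0 kcal/mol reverse barrier in electronic energy at B3LYP-D3/TZVP in the gas phase (above the product as the data set optimised it on its own).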